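Notes for later, reading the drawing. One partner, `[CH2:8]=[N+:3]1CCC(=O)[N-:9]1`, is a five-membered ring holding a carbonyl group, two methylene groups and two nitrogens side by side. N3 carries the formal plus charge and a double bond out of the ring to the methylene end C8. N9 carries the formal minus charge and sits directly on the carbonyl carbon. The other partner, `[CH2:7]=[CH:4]CC#N`, has a terminal alkene: C7 is a bare methylene end, and C4 bears one hydrogen and the cyanomethyl group. The cyano group itself stands one carbon away from C4.

The full step with labels: `O=C1CC[N+:3](=[CH2:8])[N-:9]1.N#CC[CH:4]=[CH2:7]>>N#CC[C@@H:4]1[N:9]2C(=O)CC[N:3]2[CH2:8][CH2:7]1`. As drawn, from left to right, this step is a 1,3-dipolar cycloaddition of an azomethine imine to an alkene.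

Reading the bonds off the two sides, two bonds form, C8-C7 and N9-C4. C8-N3 drops to a single bond, and C7-C4 drops to a single bond as well. So C8-C7 joins the two methylene ends, while N9-C4 joins a ring nitrogen to the alkene carbon with the substituent. The carbonyl group and the cyano group come through the drawing untouched. The product, `N#CC[C@H:4]1[CH2:7][CH2:8][N:3]2CCC(=O)[N:9]12`, is bicyclic, both formal charges are gone, and the cyanomethyl group stays on C4, which now has N9 as a neighbour.

Energies come next, and the conventions with them. Here the level is B3LYP-D3(BJ)/def2-SVP in the gas phase, energies are told in electronic energy and a barrier is measured from the complex of the two partners, save where something else is named. By bond order is meant the Wiberg bond order in the IAO basis, by charge the IAO charge. The path has a single stage.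

Where does the transition state lie? The transition state lies at 45% of the stretch of the path in which the bonds change. The atoms to watch there are C8 with C7 and N9 with C4, and at 45% of the stretch of the path in which the bonds change, the electronic energy at B3LYP-D3(BJ)/def2-SVP in the gas phase is 12.6 kcal/mol above the complex of the two partners, with C8-C7 at 2.16 Å (bond order 0.41), N9-C4 at 2.25 Å (0.28).

How high does that saddle stand? The calculation gives a barrier that comes to 12.6 kcal/mol in electronic energy above the complex of the two partners at B3LYP-D3(BJ)/def2-SVP in the gas phase. Right beside it stands a barrier that comes to 16.0 kcal/mol in electronic energy above the complex of the two partners at ωB97M-V/def2-TZVP//B3LYP-D3(BJ)/def2-SVP in the gas phase.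

And how far have the forming bonds come at the saddle, taken as a pair? Early or late is judged here by the bond orders: on average the two forming bonds have come 35% of their way at the transition state (early under 40%, late over 60%), which makes it early; the place on the way, in per cent of the stretch, is a second measure.

What do C8-C7 and N9-C4 look like on the other side of the transition state? At 75% of the stretch of the path in which the bonds change, the electronic energy at B3LYP-D3(BJ)/def2-SVP in the gas phase is 3.3 kcal/mol below the complex of the two partners, with C8-C7 at 1.70 Å (bond order 0.88), N9-C4 at 1.95 Å (0.64).

Then from the point at 75% of that stretch the energy has 27.6 kcal/mol yet to fall to the minimum at the product end of the path. For the whole step, the calculation finds a reaction energy of -30.9 kcal/mol in electronic energy between the minima at the two ends of the path at B3LYP-D3(BJ)/def2-SVP in the gas phase.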